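`C[C:4]1(C)[CH:2]=[CH:7][CH:9]=[C:8](C(F)F)[S:5]1>>C[C:4](C)=[CH:2]/[CH:7]=[CH:9]\[C:8](C(F)F)=[S:5]`

`CCO[C:8]1=[CH:9][CH:7]=[CH:2][C:4](C)(C)[S:5]1>>CCO[C:8](/[CH:9]=[CH:7]\[CH:2]=[C:4](C)C)=[S:5]`

Each of the two reactions drawn here, read from left to right, is a six-electron ring opening of a 2H-thiopyran, in which the bond from sulfur to the saturated ring carbon breaks, to an open-chain thiocarbonyl compound with a cis middle double bond.

Both reactants share one skeleton: a six-membered ring of one sulfur atom and five carbon atoms, with two ring double bonds and one saturated carbon that carries two methyl groups. In both drawings the ring runs S5, C4, C2, C7, C9, C8 and closes back on S5. C4 is the saturated carbon, and the double bonds lie between C2 and C7 and between C9 and C8. The bond that breaks in both reactions is S5-C4, and no bond forms between atoms that were unbonded. S5-C8 rises to a double bond, as do C4-C2 and C7-C9, while C2-C7 and C9-C8 each drop to a single bond. The one change between the reactions is the group on C8: the difluoromethyl member has a difluoromethyl group there, joined through its carbon, and the ethoxy member has an ethoxy group, joined through its oxygen. C8 is bonded to S5, which places the group next to an atom that loses a bond. In each product, S5 is the thiocarbonyl sulfur on C8, and C4, with its two methyl groups, ends the chain.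

No structure is optimised anew for the other kind of energy: geometries and harmonic frequencies are those of B3LYP-D3(BJ)/def2-SVP; both members' barriers are counted from the reactant at its lowest located minimum; the level and the medium stay the same throughout: B3LYP-D3(BJ)/def2-SVP, in the gas phase; a gap is called only where it is larger than 1.0 kcal/mol; the free energies are for 298.15 K, each molecule taken as an ideal gas at 1 atm. The difluoromethyl member comes to a barrier of 23.0 kcal/mol in electronic energy, the ethoxy member to one of 16.4 kcal/mol; the gap is 6.6 kcal/mol, and the lower barrier is the ethoxy member's. In free energy the barrier is 21.1 kcal/mol for the difluoromethyl member and 15.3 kcal/mol for the ethoxy member; between the two lies a gap of 5.8 kcal/mol, the ethoxy member being the lower. With the change of the kind of energy the difluoromethyl member's barrier moves by -1.9 kcal/mol and the ethoxy member's by -1.1 kcal/mol; taken as the ethoxy member's barrier less the difluoromethyl member's, the gap is -6.6 kcal/mol in electronic energy and -5.8 kcal/mol in free energy, a move of 0.8 kcal/mol. Across 263 counted pairs of 242 reactions in this class, by size, the median move is 1.6 kcal/mol for a barrier and 0.2 kcal/mol for a gap, and eight gaps of ten move by 0.7 kcal/mol or less; of the 160 pairs whose gap is called in electronic energy, the order is kept in free energy by 150, turned round by none and too close to call for 10; the count holds this pair too. With a further pair of the class in view, the gap in electronic energy carries over to free energy as it is, within 0.7 kcal/mol in eight cases of ten; a barrier by itself moves by 1.6 kcal/mol in the median, at least twice as far as a gap (0.2 kcal/mol); none of these numbers says how accurate the harmonic treatment is. This pair's gap moves by 0.8 kcal/mol, beyond the 0.7 kcal/mol that eight of ten keep; and the order stands: the lower barrier is the ethoxy member's in electronic energy and in free energy.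

How often such an estimate holds was counted on some computed cases of the class; for further cases it may hold less often.

Outside that comparison, on the same geometries, the more reliable ωB97M-V/def2-TZVP gives electronic barriers of 31.2 kcal/mol for the difluoromethyl member and 25.4 kcal/mol for the ethoxy member.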